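`C/[C:7](c1c(F)c(F)c(F)c(F)c1F)=[S+:9]\[O-:8].N#C[C:4]#[C:5]C#N>>C[C@@:7]1(c2c(F)c(F)c(F)c(F)c2F)[S:9][O:8][C:5](C#N)=[C:4]1C#N`

`CC(C)(C)/[C:7](C)=[S+:9]/[O-:8].N#C[C:4]#[C:5]C#N>>CC(C)(C)[C@@:7]1(C)[S:9][O:8][C:5](C#N)=[C:4]1C#N`

Taken from left to right as drawn, the one reaction is a 1,3-dipolar cycloaddition of a sulfine (a thiocarbonyl oxide) to an alkyne and so is the other.

The single change between the two reactions is the group on C7: a pentafluorophenyl ring in the pentafluorophenyl member, whose reaction stands at the top, and a tert-butyl group in the tert-butyl member, whose reaction stands beneath it. On the left-hand side of each reaction stand two separate molecules. One is the sulfine, in which C7 carries a methyl group and the varied group and is doubly bonded to S9; S9 bears a formal positive charge and is bonded to O8, which bears a formal negative charge. The other, in both members, is the alkyne whose triple bond joins C4 and C5, with a cyano group on each of these two carbons. On the right-hand side stands one molecule, a five-membered ring that runs C7, S9, O8, C5, C4 and back to C7. Two bonds are new in both members: C7-C4 forms and O8-C5 forms. No drawn bond is lost. C7-S9 drops to a single bond, C4-C5 drops from a triple to a double bond, and the formal charges on S9 and O8 are gone. The changed group sits directly on C7, an atom whose bonds change, on both sides: on the left on the doubly bonded carbon of the sulfine, on the right on the ring carbon bonded to S9 and C4.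

The same structures, those optimised in the gas phase, are used in both media; a reaction energy is, for both members, the difference between the separate, relaxed molecules of the two sides, left-hand side subtracted from right-hand side; lower means further towards the negative; at 1.0 kcal/mol or less apart, two reaction energies are too close to call; what is compared throughout is the electronic reaction energy at B3LYP-D3(BJ)/def2-SVP. The pentafluorophenyl member's reaction energy in the gas phase amounts to -53.0 kcal/mol, the tert-butyl member's to -58.0 kcal/mol; the two differ by 5.0 kcal/mol, with the tert-butyl member the lower. The reaction energies in a conductor-like polarizable continuum model of acetonitrile are -52.2 kcal/mol (the pentafluorophenyl member) and -55.6 kcal/mol (the tert-butyl member): the tert-butyl member is lower in reaction energy by 3.4 kcal/mol. Run the tert-butyl member's reaction forwards and the pentafluorophenyl member's backwards, on paper: the energy of that exchange is the tert-butyl member's reaction energy less the pentafluorophenyl member's. Between the gas phase and the conductor-like model of acetonitrile the shifts in reaction energy are +0.8 kcal/mol for the pentafluorophenyl member, +2.4 kcal/mol for the tert-butyl member; the difference between the two changes by 1.6 kcal/mol, from -5.0 kcal/mol to -3.4 kcal/mol. For 566 pairs from 461 reactions of the class, 0.5 kcal/mol is the median size of a difference's change, 4.7 kcal/mol that of a reaction energy's shift; in eight pairs out of ten the change is 1.0 kcal/mol or less; a lower member is named in the gas phase in 435 pairs; in the conductor-like model of acetonitrile that member stays lower in 411, gives way in 1, and the call is too close in 23; this pair was itself counted. In the case of one more pair from this class, estimate the difference in the conductor-like model of acetonitrile by the one in the gas phase; eight times out of ten the two lie within 1.0 kcal/mol; in 411 of the 435 ranked pairs the lower member stays the same; the 0.5 kcal/mol of a difference compares with 4.7 kcal/mol for a reaction energy on its own: at least double; the accuracy of the continuum model is not what these counts test. Held against that rule, this pair's difference changes by 1.6 kcal/mol, outside the rule's 1.0 kcal/mol; the tert-butyl member stays the lower member, in the gas phase and in the conductor-like model of acetonitrile.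

How often such an estimate holds was counted on some computed cases of the class; for further cases it may hold less often.

The def2-SVP basis is too small for the bonds of oxidised sulfur. On the same geometries the more reliable ωB97M-V/def2-TZVP gives gas-phase reaction energies of -48.0 kcal/mol for the pentafluorophenyl member and -52.0 kcal/mol for the tert-butyl member.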